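Let us stand at the board where the forecaster stood. It had the two structures, the bonds that change, the level and the medium, and it was asked what happens. It had no energy, no distance and no charge from the calculation. We draw the same thing for ourselves: `c1ccc([C:2]#[N+:5][S-:9])cc1.c1coc([CH:1]=[CH2:3])c1>>c1ccc([C:2]2=[N:5][S:9][C@H:1](c3ccco3)[CH2:3]2)cc1`. The step drawn here, read from left to right, is a 1,3-dipolar cycloaddition of a nitrile sulfide to an alkene. Partner A is `[S-:9][N+:5]#[C:2]c1ccccc1`, which bears C2, N5 and S9, and partner B is `[CH2:3]=[CH:1]c1ccco1`, which bears C1 and C3.

Let us read the drawing slowly. In partner A a phenyl ring stands on C2, C2 is triply bonded to N5, and N5 carries S9, with the formal plus on N5 and the formal minus on S9. In partner B a furyl group stands on C1, and C3 is the methylene end of the double bond. Two bonds form, C2-C3 and S9-C1, and the atoms C2, N5, S9, C1 and C3 then make up a ring of five atoms. C3-C1 drops to a single bond, and C2-N5 is drawn as a double bond on the right.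

What would one say from here, with no numbers at hand? The forecaster pictured C2 as the electrophilic end of partner A. It pictured C3 as the electron-rich terminal carbon of partner B. The forecaster reasoned that this pairing should carry C2-C3 ahead at the saddle point and that S9-C1 should lag. The forecaster argued that sulfur with its size and its long bonds should stretch S9-C1 beyond C2-C3. It reasoned that the furyl group on C1 should delocalise charge and that C1 would need no strong early bond. The forecaster inferred a distance for each forming bond from these arguments. The forecaster reasoned that a nitrile sulfide should be a high-energy dipole with a small frontier gap toward the alkene. It argued that furyl conjugation should raise the occupied orbital of partner B and keep the barrier low. It inferred a figure for the barrier. The forecaster judged that the transition state would be early since both forming bonds should still be long.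

Now we open the calculation and begin with the geometry. At the saddle point the optimised structure has C2-C3 measuring 2.23 Å at the transition state. The forecast of 2.20 Å for C2-C3 turned out 0.03 Å too short, which counts as a hit. The sulfur end comes next, with S9-C1 measuring 2.93 Å. The forecast of 2.60 Å for S9-C1 turned out 0.33 Å too short. The two distances to hold beside these are C2-C3 measuring 1.52 Å at the product end of the path and S9-C1 measuring 1.89 Å.

Next we count the electrons in the bonds. Charges are IAO charges and bond orders are Wiberg bond orders in the IAO basis, at B3LYP-D3(BJ)/def2-SVP. The forming bonds appear as C2-C3 with a bond order of 0.29 at the transition state and S9-C1 with a bond order of 0.18. The other two bonds on our board appear as C2-N5 with a bond order of 2.11 and C3-C1 with a bond order of 1.60. C2-C3 stands at 29% of its change in bond order, and S9-C1 stands at 19% of its change in bond order. On average the two forming bonds stand at 24% of their change in bond order. On the position of the saddle point along the path, the blind forecast that the transition state would be early holds: the saddle point is early. The path runs in one stage, and along the path C2-C3 changes before S9-C1.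

Sulfur deserves a look as well, and we set -0.10 e on S9 at the reactant end of the path beside 0.02 e on S9 at the transition state. For the carbon at the other end of partner A we set 0.12 e on C2 at the reactant end of the path beside 0.10 e on C2 at the transition state.

That leaves the energies. What follows is electronic energy at ωB97M-V/def2-TZVP on geometries from B3LYP-D3(BJ)/def2-SVP in the gas phase, with each barrier counted from the separated molecules, wherever nothing else is named. The whole step comes to a reaction energy of -48.9 kcal/mol at ωB97M-V/def2-TZVP//B3LYP-D3(BJ)/def2-SVP in the gas phase, in electronic energy, between the separate, relaxed molecules of the two sides. What does the saddle point cost each partner? The 12.4 kcal/mol of electronic energy to distort partner A, the 4.6 kcal/mol of electronic energy to distort partner B and the electronic interaction energy of -13.1 kcal/mol between them add up to the barrier of 3.9 kcal/mol in electronic energy above the separated molecules at B3LYP-D3(BJ)/def2-SVP in the gas phase. What happens in a surrounding continuum? The barrier, counted from the separated molecules, rises by 1.9 kcal/mol on the way from the gas phase into the SMD (solvation model based on density) continuum model of acetonitrile, at B3LYP-D3(BJ)/def2-SVP, in electronic energy. The barrier, counted from the separated molecules, rises by 1.8 kcal/mol on the way from the gas phase into the SMD (solvation model based on density) continuum model of toluene, at B3LYP-D3(BJ)/def2-SVP, in electronic energy. Now the climb itself: on the geometries optimised at B3LYP-D3(BJ)/def2-SVP, the saddle point's and those of the minima on both sides, the barrier in electronic energy above the separated molecules in the gas phase comes to 3.9 kcal/mol at B3LYP-D3(BJ)/def2-SVP, 10.5 kcal/mol at M06-2X/def2-TZVP, 9.6 kcal/mol at ωB97X-D/6-311+G(d,p), 10.4 kcal/mol at ωB97X-D/def2-TZVP and 9.2 kcal/mol at ωB97M-V/def2-TZVP. The blind forecast of 9.5 kcal/mol for the barrier in electronic energy above the separated molecules at ωB97M-V/def2-TZVP//B3LYP-D3(BJ)/def2-SVP in the gas phase turned out 0.3 kcal/mol too high, which counts as a hit.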